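Read as drawn, `c1cc([C@H:8]2[CH:11]=[CH:3][CH2:6][CH:9]=[CH:4]2)co1>>c1cc(-[c:8]2[cH:11][cH:3][cH:6][cH:9][cH:4]2)co1.[H][H]` has a furan ring on C8, joined through a ring carbon that is not bonded to the ring oxygen. The step drawn here, read from left to right, is a loss of dihydrogen from a cyclohexa-1,4-diene to an arene. On the left stands one molecule: a six-membered carbocycle with two double bonds, C11-C3 and C9-C4, and the furan ring as its one substituent. C8 carries H8 and the furan ring, and is bonded within the six-membered ring to C11 and C4. C6 lies opposite C8, three bonds away along either arc of the ring; it carries H6 and one further hydrogen, and is bonded within the ring to C3 and C9. Each neighbour of C8 and of C6 is a carbon of a double bond. On the right stand two molecules: a benzene ring linked to the furan ring through C8, and dihydrogen, made up of H8 and H6. The new bond is H8-H6, between the hydrogen from C8 and a hydrogen from C6. Two bonds are gone: H8-C8 and C6-H6. C8-C11, C8-C4, C3-C6 and C6-C9, single on the left, gain double-bond character in the benzene ring, where C11-C3 and C9-C4, double on the left, stand as ring bonds. All energies are electronic energies in the gas phase; only the level of the energy changes: the geometries are those of B3LYP-D3(BJ)/def2-SVP; each reaction energy is taken between the separate, relaxed molecules of the two sides. This step's reaction energy reads -6.1 kcal/mol at B3LYP-D3(BJ)/def2-SVP and -2.0 kcal/mol at ωB97M-V/def2-TZVP: the reaction energy shifts by +4.1 kcal/mol. For this class (117 counted steps), shifts run from +2.3 kcal/mol to +3.5 kcal/mol in eight cases of ten, with a median of +2.7 kcal/mol; among those counted, this step lies over that span. For a further step of this class, the class's rule gives its reaction energy at ωB97M-V/def2-TZVP as the one at B3LYP-D3(BJ)/def2-SVP plus 2.7 kcal/mol, give or take 0.8 kcal/mol, that span's farthest reach from its median; that margin is on the change of level alone. This step by the rule: -6.1 kcal/mol plus 2.7 kcal/mol comes to -3.4 kcal/mol; at ωB97M-V/def2-TZVP the calculation gives -2.0 kcal/mol, 1.4 kcal/mol away, outside the margin.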